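`C[BH-:5](C)[N+:2](C(F)(F)F)=[C:4](C)C`

Two methyl groups sit on boron B5 and two on carbon C4, and a trifluoromethyl group sits on nitrogen N2, as the reaction drawn shows: `C[BH-:5](C)[N+:2](C(F)(F)F)=[C:4](C)C>>C[B:5](C)[N:2](C(F)(F)F)[CH:4](C)C`. The step drawn here, read from left to right, is a hydride shift from boron to carbon in the Lewis adduct of a borane and an imine. The step starts from the Lewis adduct of the borane and the imine, and the B-N bond stays; the saddle point and the path are computed here for that adduct alone, in the gas phase.

The left-hand molecule, `C[BH-:5](C)[N+:2](=[C:4](C)C)C(F)(F)F`, carries two formal charges, minus on B5 and plus on N2, and is neutral overall. B5 has four neighbours there: its two methyl carbons, N2 and H5. N2 is joined to C4 by a double bond, and C4 has three neighbours, N2 and its two methyl carbons, with no hydrogen among them. The right-hand molecule, `C[B:5](C)[N:2]([CH:4](C)C)C(F)(F)F`, is a neutral aminoborane with no formal charges. B5 has three neighbours in it: its two methyl carbons and N2. C4 has four neighbours: N2, its two methyl carbons and the former H5. That makes C4 the central carbon of an isopropyl group on N2. The new bond on the product side is H5-C4. The bond that is gone is B5-H5, as H5 passes from B5 to C4. C4-N2 drops to a single bond.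

Reaction energies are differences between the reactant and the product, each at its lowest located minimum; both levels are run on one set of geometries, from B3LYP-D3(BJ)/def2-SVP; the comparison is of electronic energies in the gas phase. The reaction energy of this step is -41.1 kcal/mol at B3LYP-D3(BJ)/def2-SVP, -39.3 kcal/mol at B3LYP-D3(BJ)/def2-TZVP: the reaction energy shifts by +1.8 kcal/mol. Over 108 counted steps of this class, the same change of level shifts the reaction energy by +1.3 kcal/mol in the median, by +0.9 kcal/mol to +1.6 kcal/mol in eight of ten; this step, one of those counted, lies over that span. With a further step of this class in hand, the estimate of the reaction energy at B3LYP-D3(BJ)/def2-TZVP is the value at B3LYP-D3(BJ)/def2-SVP plus 1.3 kcal/mol; 0.4 kcal/mol is the margin, as far as that span reaches from the median; the margin tells how well the one level can stand in for the other in this class, not how accurate either is. This step by the rule: -41.1 kcal/mol plus 1.3 kcal/mol comes to -39.8 kcal/mol, where B3LYP-D3(BJ)/def2-TZVP gives -39.3 kcal/mol; the two values lie 0.5 kcal/mol apart, outside the margin; the rule aside, 1.8 kcal/mol separates the value at B3LYP-D3(BJ)/def2-SVP from the value at B3LYP-D3(BJ)/def2-TZVP.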